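What barrier does `C[N:5]([CH3:6])[CH2:4]C#N>>C[N+:5]([CH2-:6])=[CH:4]C#N.[H][H]` have in two kinds of calculation, how far apart do the two values lie, and what should I allow for on a next step of its kind?

Start with the bonds: H6-H4 has to be made, and C6-H6 and C4-H4 have to be broken. What changes in this step is this: a hydrogen-hydrogen bond forms, two carbon-hydrogen bonds break and a carbon-nitrogen single bond becomes a double bond; the class of this step holds steps that start from one molecule, taken from two public data sets and computed anew, that share one pattern of such changes with it. Of a structure only the changing bonds, and which of them have an atom in common, decide on membership; 7 non-hydrogen atoms is the largest member's size. The one molecule at the start is `C[N:5]([CH3:6])[CH2:4]C#N`, dimethylaminoacetonitrile, which carries no formal charge. Its nitrogen N5 is bonded to three carbons: a methyl group, the methyl carbon C6 and the methylene carbon C4. C6 bears three hydrogens, and H6 is one of them. C4 bears two hydrogens, H4 among them, and also the cyano group. C4 and C6 share no bond with each other, and N5 stands between them. H4 and H6 start on these two separate carbons and end bonded to each other in the small molecule `[H][H]`. The other product is `[CH2-:6][N+:5](C)=[CH:4]C#N`. What is new in it is a pair of formal charges and a double bond: N5 bears a positive charge and a double bond to C4, which has one hydrogen left beside the cyano group, and C6 is a methylene end with a negative charge.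

Electronic energies in the gas phase, barriers from the minimum at the reactant end of the path; both levels on geometries from B3LYP-D3(BJ)/def2-SVP. This step's barrier reads 68.8 kcal/mol at M06-2X/def2-TZVP and 68.7 kcal/mol at ωB97M-V/def2-TZVP, a move by -0.1 kcal/mol. Eight of ten of the 49 steps of its class computed alike show a move between -0.5 kcal/mol and +0.5 kcal/mol, with a median of +0.1 kcal/mol: this step lies inside that span. The class's median move is small, +0.1 kcal/mol, so it is the allowance that counts; for a next step of this class computed alike, add the class's median to its barrier at M06-2X/def2-TZVP and allow 0.6 kcal/mol either way for the barrier at ωB97M-V/def2-TZVP: of the steps counted, eight of ten or more bear that out. With nothing added this step's barrier at M06-2X/def2-TZVP lies 0.1 kcal/mol from the one at ωB97M-V/def2-TZVP; the class's median brings it to 68.9 kcal/mol, which is 0.2 kcal/mol off: within the allowance; here the barrier at M06-2X/def2-TZVP taken as it is lies nearer than the sum. The 49 steps counted include this step.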